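`FC(F)(F)OC/[C:8](=[O+:9]/[O-:4])[CH2:1]OC(F)(F)F`

One bond has to be made, H1-O4, and one has to be broken, H1-C1, in the reaction `FC(F)(F)OC/[C:8](=[O+:9]/[O-:4])[CH2:1]OC(F)(F)F>>FC(F)(F)OC/[C:8]([O:9][OH:4])=[CH:1]\OC(F)(F)F`. The step drawn here, read from left to right, is a 1,4-shift of a hydrogen from the syn alkyl group of a carbonyl oxide to its end oxygen.

What is the reactant? Read it from the middle. C8 is the carbon of the carbonyl oxide, joined by a double bond to O9, and O9 is joined by a single bond to the end oxygen O4. O9 bears the formal positive charge, O4 the formal negative one. What else does C8 bear? Two methylene groups, and each of them carries a trifluoromethoxy group through its oxygen. The plain structure draws these two arms alike, and the labels pick out one of them: C1 is the carbon that gives up H1. C1 bears H1 and a second hydrogen, the oxygen of its trifluoromethoxy group, and its bond to C8. Which atoms does the shift span? Count along the chain C1, C8, O9, O4 and you have the four atoms that it spans, with H1 on C1 at one end and on O4 at the other.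

And the product? O4 now bears the former H1, and with O9 it forms a hydroperoxide group on C8. C8-O9 drops to a single bond, C1-C8 rises to a double bond, and C1 now bears one hydrogen beside its trifluoromethoxy group. Both formal charges are gone.

In this class one molecule passes through the saddle point; its barriers here are measured from the reactant at its lowest located minimum, at B3LYP-D3(BJ)/def2-SVP, on that level's own geometries and harmonic frequencies, the gas ideal at 1 atm, 298.15 K. Three terms lead from the electronic barrier to the free energy of activation: zero-point energy, thermal enthalpy, and minus the temperature times the entropy, each as a change. For this step the calculation gives 15.6 kcal/mol in electronic energy and 13.4 kcal/mol in free energy: its correction is -2.2 kcal/mol. Four in five of 52 counted steps of the class show a correction from -3.5 kcal/mol to -2.1 kcal/mol, median -2.5 kcal/mol; this step's correction lies inside that range. On a further step of the class take 2.5 kcal/mol off the electronic barrier and keep a margin of 1.0 kcal/mol: that held in at least four of five counted steps. On this step the rule predicts 13.1 kcal/mol, the calculation finds 13.4 kcal/mol, 0.3 kcal/mol away, inside the margin.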